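`[N-:1]=[N+:5]=[O:4].C/[CH:8]=[CH:7]/C1CCC1`

Start with a ring of five atoms, the ring of the reacting atoms at the saddle point: O4, N5, N1, C7 and C8. Where do these atoms come from? Here is the reaction as drawn: `[N-:1]=[N+:5]=[O:4].C/[CH:8]=[CH:7]/C1CCC1>>C[C@@H:8]1[O:4][N:5]=[N:1][C@H:7]1C1CCC1`. You have three of them in a chain, N1, N5 and O4, with N5 in the middle. N5 carries the positive formal charge and N1 the negative one. The other two, C7 and C8, are the doubly bonded carbons of the alkene `C/[CH:8]=[CH:7]/C1CCC1`. C8 carries a methyl group, and C7 carries the cyclobutyl ring.

Which bonds must change? Read the product. O4 is bonded to C8 and N1 to C7, so a ring of five atoms closes, with the methyl group still on C8 and the cyclobutyl ring still on C7. Two bonds form, O4-C8 and N1-C7. O4-N5 drops to a single bond, and so does C8-C7. The formal charges on N1 and N5 are gone in the product.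

The step drawn here, read from left to right, is a 1,3-dipolar cycloaddition of nitrous oxide to an alkene.

Now to the calculation. The saddle point and the minima on both sides were optimised at B3LYP-D3(BJ)/def2-SVP in the gas phase, and every other level you meet below is a single point on those geometries. So you have three questions. How high is the barrier at the geometry's own level? What is the reaction energy there? And how far does the barrier differ at each of the other levels?

Let us fix the terms: what follows is electronic energy at B3LYP-D3(BJ)/def2-SVP in the gas phase, with each barrier counted from the separated molecules, wherever nothing else is named. The step has a 22.5 kcal/mol barrier at B3LYP-D3(BJ)/def2-SVP in the gas phase, in electronic energy, above the separated molecules. It comes with a reaction energy of -10.2 kcal/mol at B3LYP-D3(BJ)/def2-SVP in the gas phase, in electronic energy, between the separate, relaxed molecules of the two sides.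

What about B3LYP/6-31G(d)? Here the step has a 25.9 kcal/mol barrier at B3LYP/6-31G(d)//B3LYP-D3(BJ)/def2-SVP in the gas phase, in electronic energy, above the separated molecules. The same single point yields a reaction energy of -9.1 kcal/mol at B3LYP/6-31G(d)//B3LYP-D3(BJ)/def2-SVP in the gas phase, in electronic energy, between the separate, relaxed molecules of the two sides. In electronic energy in the gas phase, the change from B3LYP-D3(BJ)/def2-SVP to B3LYP/6-31G(d)//B3LYP-D3(BJ)/def2-SVP raises the barrier, counted from the separated molecules, by 3.4 kcal/mol.

The next level shares its basis set with that one: what does M06-2X/6-31G(d) give? The saddle point stands at a 25.3 kcal/mol barrier at M06-2X/6-31G(d)//B3LYP-D3(BJ)/def2-SVP in the gas phase, in electronic energy, above the separated molecules. The two sides are linked by a reaction energy of -20.4 kcal/mol at M06-2X/6-31G(d)//B3LYP-D3(BJ)/def2-SVP in the gas phase, in electronic energy, between the separate, relaxed molecules of the two sides. In electronic energy in the gas phase, the change from B3LYP-D3(BJ)/def2-SVP to M06-2X/6-31G(d)//B3LYP-D3(BJ)/def2-SVP raises the barrier, counted from the separated molecules, by 2.8 kcal/mol.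

One level remains, and it shares its basis set with the geometry's own level: what about PBE0-D3(BJ)/def2-SVP? You find a 23.1 kcal/mol barrier at PBE0-D3(BJ)/def2-SVP//B3LYP-D3(BJ)/def2-SVP in the gas phase, in electronic energy, above the separated molecules. The reaction itself comes with a reaction energy of -14.9 kcal/mol at PBE0-D3(BJ)/def2-SVP//B3LYP-D3(BJ)/def2-SVP in the gas phase, in electronic energy, between the separate, relaxed molecules of the two sides. In electronic energy in the gas phase, the change from B3LYP-D3(BJ)/def2-SVP to PBE0-D3(BJ)/def2-SVP//B3LYP-D3(BJ)/def2-SVP moves the barrier, counted from the separated molecules, by 0.6 kcal/mol: the two values count as about the same. Outside that comparison, ωB97M-V/def2-TZVP, which benchmarks usually find more accurate, gives this step a barrier of 27.9 kcal/mol and a reaction energy of -14.7 kcal/mol on the same geometries.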